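`CO[C:2]1=[CH:8][CH:4]=[CH:7]C1.C[C:5]#[C:6]C#N>>CO[C@@:2]12C[C@@H:7]([CH:4]=[CH:8]1)[C:5](C)=[C:6]2C#N`

`CC[C:2]1=[CH:8][CH:4]=[CH:7]C1.C[C:5]#[C:6]C#N>>CC[C@@:2]12C[C@@H:7]([CH:4]=[CH:8]1)[C:5](C)=[C:6]2C#N`

The two reactions drawn here belong to one class: read from left to right, each is a Diels-Alder reaction with an alkyne as the dienophile.

One swap between the two drawings: C2 carries a methoxy group in the methoxy member and an ethyl group in the ethyl member. Everything else in the reactants is drawn alike. The diene in each member is a cyclopentadiene, a five-membered carbon ring with its double bonds at C2-C8 and C4-C7, closed by an unlabelled methylene carbon between C7 and C2. The partner in both is one alkyne: C6 bears a cyano group, C5 bears a methyl group, and C6-C5 is the triple bond. Two bonds form in both members, C2-C6 and C7-C5, and no bond breaks outright as drawn. C2-C8 drops to a single bond, C4-C7 drops to a single bond, C8-C4 rises to a double bond, and C6-C5 drops to a double bond. The changed group sits directly on a reacting atom: C2 gains a bond, to the cyano-bearing C6. Each product is bicyclic, a six-membered ring of C2, C8, C4, C7, C5 and C6 with the methylene carbon bridging C2 and C7. Its double bonds are C8-C4 and C6-C5, and C2 is a bridgehead that carries the methoxy or ethyl group.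

Two barriers that lie 1.0 kcal/mol or less apart count as too close to call; each structure is optimised at B3LYP-D3(BJ)/def2-SVP, and the harmonic frequencies are computed on it at the same level; the level B3LYP-D3(BJ)/def2-SVP and the gas phase apply to every barrier here; either member's barrier starts from the separated molecules; the free energies are for 298.15 K, each molecule taken as an ideal gas at 1 atm; two freely moving molecules have become one body at the saddle point, which trades translation and rotation for vibration, and the free energy counts this trade where the electronic energy does not. In electronic energy the barrier is 9.7 kcal/mol for the methoxy member and 11.8 kcal/mol for the ethyl member, a gap of 2.1 kcal/mol with the methoxy member as the lower. In free energy one finds a barrier of 23.0 kcal/mol for the methoxy member and of 24.7 kcal/mol for the ethyl member, a gap of 1.7 kcal/mol with the methoxy member as the lower. With the change of the kind of energy the methoxy member's barrier moves by +13.3 kcal/mol and the ethyl member's by +12.9 kcal/mol; the gap between the two, counted as the ethyl member's barrier less the methoxy member's, changes from +2.1 kcal/mol to +1.7 kcal/mol, by 0.4 kcal/mol. Over 215 counted pairs, made of 239 reactions of this class, the sizes of the moves have these medians: 12.5 kcal/mol for a barrier, 0.4 kcal/mol for a gap; for eight of ten gaps the move is 0.7 kcal/mol or less; 138 of the pairs have a gap that is called in electronic energy: in free energy the order is kept in 126 of these, turned round in none and too close to call in 12; this pair is among those counted. When a further pair of the class is taken up, carry the gap over from electronic energy to free energy unchanged and allow 0.7 kcal/mol, which covers eight cases of ten; a single barrier is another matter: its median move, 12.5 kcal/mol, is at least twice the gap's, 0.4 kcal/mol; the 0.7 kcal/mol comes from the spread of the gaps' moves and says nothing of the error of the harmonic treatment. This pair's own move of the gap, 0.4 kcal/mol, lies within the 0.7 kcal/mol that covers eight cases of ten; the methoxy member has the lower barrier in electronic energy and in free energy alike: the order holds.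

How often such an estimate holds was counted on some computed cases of the class; for further cases it may hold less often.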